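Follow the step `CC/[CH:4]=[N+:5](/C)[O-:3].COC[CH:9]=[CH2:6]>>CC[C@@H:4]1[N:5](C)[O:3][C@H:9](COC)[CH2:6]1` from the reactant end of its path to the product end, and state where its transition state lies and how high its barrier stands.

Two molecules make up the reactant end. One is `CC/[CH:4]=[N+:5](/C)[O-:3]`: C4 carries an ethyl group and one hydrogen and is joined by a double bond to N5, and N5 carries a methyl group and O3, with a formal positive charge on N5 and a formal negative charge on O3. The other is `COC[CH:9]=[CH2:6]`: C6 is a methylene end, joined by a double bond to C9, and C9 carries the methoxymethyl group. Neither molecule holds a ring. The product as drawn, `CC[C@@H:4]1[N:5](C)[O:3][C@H:9](COC)[CH2:6]1`, holds a ring of five atoms: O3, N5, C4, C6 and C9. Its formal charges are gone, and C4 and C9 are stereocentres. Two bonds form, C4-C6 and O3-C9. C4-N5 drops to a single bond, and C6-C9 drops to a single bond. The ethyl, methyl and methoxymethyl groups stay on the atoms that carry them.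

The step drawn here, read from left to right, is a 1,3-dipolar cycloaddition of a nitrone to an alkene.

The path runs through the exo transition state, with the methoxymethyl group as the reference group on the alkene.

Energies come next, and they need a convention: unless something else is named, barriers are counted from the complex of the two partners and given in electronic energy, in the gas phase, at B3LYP-D3(BJ)/def2-SVP. Bond orders enter as well, and by bond order is meant the Wiberg bond order in the IAO basis. Three matters stay open: where the transition state lies, how high the barrier stands, and how far the bond changes have come there.

The atom pairs to watch are C4 with C6 and O3 with C9. In the calculation, the point at 3% of the stretch of the path in which the bonds change has an electronic energy at B3LYP-D3(BJ)/def2-SVP in the gas phase of 4.8 kcal/mol above the complex of the two partners, with 2.74 Å for C4-C6 (bond order 0.06), 2.57 Å for O3-C9 (0.06).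

Where does the transition state lie? The transition state is reached at 50% of the stretch of the path in which the bonds change.

How high does it stand? The calculation gives a 13.7 kcal/mol barrier in electronic energy above the complex of the two partners at B3LYP-D3(BJ)/def2-SVP in the gas phase. Beside it stands a 17.1 kcal/mol barrier in electronic energy above the complex of the two partners at ωB97M-V/def2-TZVP//B3LYP-D3(BJ)/def2-SVP in the gas phase.

How far have the bond changes come at the transition state? Judged by how far the bond changes have come at the transition state, 38% on average (under 40% early, over 60% late), the transition state is early; the per cent of the stretch says where it lies on the way, which is another measure.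

The path has a single stage.

Now look again at C4-C6 and O3-C9, the two new bonds. The point at 96% of the stretch of the path in which the bonds change has an electronic energy at B3LYP-D3(BJ)/def2-SVP in the gas phase of 14.1 kcal/mol below the complex of the two partners, with 1.60 Å for C4-C6 (bond order 0.94), 1.63 Å for O3-C9 (0.83).

The point at 96% of that stretch is not the path's end: its energy stands 9.3 kcal/mol above the minimum at the product end of the path. The step as computed has a reaction energy of -23.4 kcal/mol in electronic energy between the minima at the two ends of the path at B3LYP-D3(BJ)/def2-SVP in the gas phase.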